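Question: how high is the barrier of the step `C[N+:6](=[CH2:3])[N-:5]C(=O)C(F)(F)F.CCOC[C:7]#[CH:2]>>CCOC[C:7]1=[CH:2][N:5](C(=O)C(F)(F)F)[N:6](C)[CH2:3]1`, and what does its transition state look like?

On seeing the structures the forecaster thought that the trifluoroacetyl group on N5 would pull charge out of the anionic nitrogen, and that this nitrogen would become less nucleophilic.

The step drawn here, read from left to right, is a 1,3-dipolar cycloaddition of an azomethine imine to an alkyne. Partner A is `[CH2:3]=[N+:6](C)[N-:5]C(=O)C(F)(F)F`, which bears C3, N5 and N6, and partner B is `[CH:2]#[C:7]COCC`, which bears C2 and C7.

The drawing gives the connections. C3 is a methylene carbon doubly bonded to N6, and N6 also carries a methyl group and N5. C7 is the internal alkyne carbon with the ethoxymethyl group, and C2 is the terminal alkyne carbon. The new bonds are C3-C7 and N5-C2, and C3-N6 drops to a single bond. C7-C2 is drawn as a triple bond on the left and as a double bond on the right. The product as drawn holds a five-membered ring.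

The forecaster reasoned that C3 would remain the clearly electrophilic end of partner A. The forecaster judged partner B to be essentially unactivated, with an ethoxymethyl group that would donate only weakly. The forecaster expected a moderate orbital gap from this pairing, and it inferred a barrier from that gap. For the geometry, the forecaster reasoned that C3 should engage the alkyne readily while the deactivated N5 should be slow to reach C2. The forecaster guessed a length for each forming bond, with N5-C2 noticeably longer than C3-C7. The forecaster also reasoned that trading a pi bond of each partner for two new bonds would release much energy. The forecaster concluded that the transition state should sit early, with both forming bonds still long.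

Now the calculation, beginning with the shape of the path. The path has a single stage, and the saddle point on it has a single imaginary frequency of 340i cm-1.

The frontier orbitals of the separate partners come next. The calculation places the HOMO of partner A at -6.7 eV at B3LYP-D3(BJ)/def2-SVP and the LUMO of partner A at -2.4 eV at B3LYP-D3(BJ)/def2-SVP. Beside these stand the HOMO of partner B at -7.3 eV at B3LYP-D3(BJ)/def2-SVP and the LUMO of partner B at 0.6 eV at B3LYP-D3(BJ)/def2-SVP. The gap from the HOMO of partner A to the LUMO of partner B at B3LYP-D3(BJ)/def2-SVP, 7.4 eV, is larger than the gap from the HOMO of partner B to the LUMO of partner A at B3LYP-D3(BJ)/def2-SVP, 4.9 eV.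

Now the two forming bonds in the optimised saddle point. This structure has C3-C7 measuring 2.21 Å at the transition state. The forecast of 2.22 Å for C3-C7 is 0.01 Å longer than the calculated value and counts as a hit.

The second forming bond is N5-C2, and the structure shows N5-C2 measuring 2.29 Å. The forecast of 2.42 Å for N5-C2 is 0.13 Å longer than the calculated value and counts as a hit.

For comparison, the closed ring carries C3-C7 measuring 1.51 Å at the product end of the path and N5-C2 measuring 1.41 Å.

Bond orders give the second view of the same geometry. By bond order is meant the Wiberg bond order in the IAO basis, at B3LYP-D3(BJ)/def2-SVP. The saddle point carries a C3-C7 bond order of 0.31 at the transition state and an N5-C2 bond order of 0.25. The two bonds that lose order stand at a C3-N6 bond order of 1.44 and a C7-C2 bond order of 2.52. C3-C7 has covered 31% of the way to its product bond order, and N5-C2 has covered 23% of the way to its product bond order. On average the two forming bonds stand at 27% of their change in bond order, with a synchronicity of 0.85 at the transition state. The motion across the saddle point can be divided as well: C3-C7 makes up 77% of the stretching of the two forming bonds in the imaginary mode, and N5-C2 makes up 23% of the stretching of the two forming bonds in the imaginary mode. The blind forecast that the transition state would be early holds: this is an early transition state.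

The energies remain. The level is ωB97M-V/def2-TZVP//B3LYP-D3(BJ)/def2-SVP in the gas phase, the energies are given in electronic energy and a barrier is counted from the separated molecules, unless something else is named. The whole step carries a reaction energy of -59.2 kcal/mol in electronic energy between the separate, relaxed molecules of the two sides at ωB97M-V/def2-TZVP//B3LYP-D3(BJ)/def2-SVP in the gas phase.

The climb to the saddle point can be split into its parts. The 13.8 kcal/mol of electronic energy to distort partner A, the 10.2 kcal/mol of electronic energy to distort partner B and the electronic interaction energy of -18.7 kcal/mol between them add up to the barrier of 5.3 kcal/mol in electronic energy above the separated molecules at B3LYP-D3(BJ)/def2-SVP in the gas phase.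

Two continuum media can be set beside the gas phase. Going from the gas phase to the SMD (solvation model based on density) continuum model of toluene at B3LYP-D3(BJ)/def2-SVP, in electronic energy, raises the barrier, counted from the separated molecules, by 2.1 kcal/mol. For the second medium, going from the gas phase to the SMD (solvation model based on density) continuum model of acetonitrile at B3LYP-D3(BJ)/def2-SVP, in electronic energy, raises the barrier, counted from the separated molecules, by 4.2 kcal/mol.

Last comes the height of the climb across five methods. The barrier in electronic energy above the separated molecules in the gas phase, always with the saddle point and the minima on both sides as optimised at B3LYP-D3(BJ)/def2-SVP, comes to 5.3 kcal/mol at B3LYP-D3(BJ)/def2-SVP, 10.6 kcal/mol at B3LYP-D3(BJ)/def2-TZVP, 8.1 kcal/mol at M06-2X/6-31G(d), 4.6 kcal/mol at PBE0-D3(BJ)/def2-SVP and 12.1 kcal/mol at ωB97M-V/def2-TZVP. The blind forecast of 20.0 kcal/mol for the barrier in electronic energy above the separated molecules at ωB97M-V/def2-TZVP//B3LYP-D3(BJ)/def2-SVP in the gas phase lies 7.9 kcal/mol over the calculated value.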